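`CC(=O)OC[N+:3]([BH-:1](C)C)=[CH2:2]>>CC(=O)OC[N:3]([B:1](C)C)[CH3:2]`

`COC(OC)[N+:3]([BH-:1](C)C)=[CH2:2]>>COC(OC)[N:3]([B:1](C)C)[CH3:2]`

The pair shown is made of two reactions of a single class: from left to right as drawn, a hydride shift from boron to carbon in the Lewis adduct of a borane and an imine each time.

One group separates the two structures: N3 carries an acetoxymethyl group in the acetoxymethyl member and a dimethoxymethyl group in the dimethoxymethyl member. In the acetoxymethyl group, a methylene carbon links N3 to the ester oxygen; in the dimethoxymethyl group, a carbon bearing one hydrogen links N3 to two methoxy oxygens. The left-hand side of each reaction is one molecule with two formal charges: N3 is positive and double-bonded to the methylene carbon C2, and B1 is negative, bonded to N3, two methyl groups and H1. The right-hand side is one molecule with no formal charges: B1 has lost H1 and keeps its two methyl groups and N3, and C2 is now a methyl group on N3. In both members, H1-C2 forms, B1-H1 breaks and C2-N3 drops to a single bond. The changed group sits on N3 on both sides, directly on an atom whose bonds change, and its carbon is next to that atom. The oxygens of the group lie further off.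

One definition serves both members: right-hand side less left-hand side, taken between the reactant and the product, each at its lowest located minimum; the structures of reactants and products were optimised once, at B3LYP-D3(BJ)/def2-SVP, and both levels use them; the reaction energies compared are electronic ones, for the gas phase; reaction energies are ranked with their signs, the more negative being the lower, and not ranked at 1.0 kcal/mol or less apart.

At B3LYP-D3(BJ)/def2-SVP, -39.8 kcal/mol is computed as the reaction energy of the acetoxymethyl member, -38.3 kcal/mol as that of the dimethoxymethyl member: the acetoxymethyl member is lower in reaction energy by 1.5 kcal/mol.

The acetoxymethyl member's reaction energy at ωB97M-V/def2-TZVP amounts to -39.5 kcal/mol, the dimethoxymethyl member's to -38.4 kcal/mol: a difference of 1.1 kcal/mol, and the acetoxymethyl member lies lower.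

Run the dimethoxymethyl member's reaction forwards and the acetoxymethyl member's backwards, on paper: the energy of that exchange is the dimethoxymethyl member's reaction energy less the acetoxymethyl member's.

Between B3LYP-D3(BJ)/def2-SVP and ωB97M-V/def2-TZVP the shifts in reaction energy are +0.3 kcal/mol for the acetoxymethyl member, -0.1 kcal/mol for the dimethoxymethyl member: the difference goes from +1.5 kcal/mol to +1.1 kcal/mol, a change of 0.4 kcal/mol.

Within the class (115 counted pairs from 80 reactions), 0.3 kcal/mol is the median size of a difference's change, 0.3 kcal/mol that of a reaction energy's shift; in eight pairs out of ten the change is 0.6 kcal/mol or less; ranking is possible at B3LYP-D3(BJ)/def2-SVP for 79 pairs: at ωB97M-V/def2-TZVP the ranking comes out the same in 74, opposite in none, too close to call in 5; this pair was itself counted.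

For one more pair from the class, the difference at B3LYP-D3(BJ)/def2-SVP serves as the estimate at ωB97M-V/def2-TZVP, to within 0.6 kcal/mol eight times out of ten; of the 79 ranked pairs the ranking survives in 74; for a single reaction energy the median shift, 0.3 kcal/mol, is not above the 0.3 kcal/mol by which a difference changes; the counts compare one setting with the other and give no verdict on either level.

Carried over unchanged, this pair's difference would be off by 0.4 kcal/mol, within the 0.6 kcal/mol allowed; the ranking is the same both times: the acetoxymethyl member lies lower at B3LYP-D3(BJ)/def2-SVP and at ωB97M-V/def2-TZVP.

How often such an estimate holds was counted on some computed cases of the class; for further cases it may hold less often.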